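Question: how does the computed barrier of the cycloaddition of `[CH2:4]=[CH:5][C:2](=[CH2:8])F` with `C/[CH:7]=[CH:6]/[N+](=O)[O-]` read at each of the levels applied to one set of optimised structures?

The bonds change within a ring of six reacting atoms at the saddle point, made up of C4, C5, C2 and C8 of the fluorinated diene `F[C:2]([CH:5]=[CH2:4])=[CH2:8]` and C6 and C7 of the nitroalkene `C/[CH:7]=[CH:6]/[N+](=O)[O-]`. Two bonds form. C4-C6 forms between the unsubstituted methylene end of the diene and the carbon that bears the nitro group. C8-C7 forms between the methylene end next to the fluorine-bearing C2 and the carbon that bears the methyl group. Inside the diene, C4-C5 drops to a single bond and C2-C8 drops to a single bond, while C5-C2 rises to a double bond. In the nitroalkene, C6-C7 drops to a single bond. The outcome is the cyclohexene `C[C@@H]1CC(F)=CC[C@H]1[N+](=O)[O-]`, and the saddle point has the exo shape.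

The saddle point and the minima on both sides were optimised at B3LYP-D3(BJ)/def2-SVP in the gas phase; every other level enters as a single point on those structures. What is open is this: how high is the barrier at the geometry's own level, what does each of the other levels give for it, and by how much does each of them differ from the starting value?

A convention comes before any energy: energies are given in electronic energy at B3LYP-D3(BJ)/def2-SVP in the gas phase, unless something else is named, and a barrier is counted from the separated molecules. For the barrier itself, keeping the structures of the saddle point and of the minima on both sides as B3LYP-D3(BJ)/def2-SVP gave them, the barrier in electronic energy above the separated molecules in the gas phase is 10.5 kcal/mol at B3LYP-D3(BJ)/def2-SVP, 14.6 kcal/mol at B3LYP-D3(BJ)/def2-TZVP, 8.8 kcal/mol at PBE0-D3(BJ)/def2-SVP and 14.4 kcal/mol at ωB97X-D/def2-SVP.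

The reaction energies take the same order of levels. At the geometry's own level the calculation finds a -47.5 kcal/mol reaction energy in electronic energy between the separate, relaxed molecules of the two sides at B3LYP-D3(BJ)/def2-SVP in the gas phase. With the other basis set comes a -39.8 kcal/mol reaction energy in electronic energy between the separate, relaxed molecules of the two sides at B3LYP-D3(BJ)/def2-TZVP//B3LYP-D3(BJ)/def2-SVP in the gas phase. The next single point yields a -57.4 kcal/mol reaction energy in electronic energy between the separate, relaxed molecules of the two sides at PBE0-D3(BJ)/def2-SVP//B3LYP-D3(BJ)/def2-SVP in the gas phase. The remaining one has a -55.5 kcal/mol reaction energy in electronic energy between the separate, relaxed molecules of the two sides at ωB97X-D/def2-SVP//B3LYP-D3(BJ)/def2-SVP in the gas phase.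

Now the shifts of the barrier, level by level. Set against B3LYP-D3(BJ)/def2-SVP, B3LYP-D3(BJ)/def2-TZVP//B3LYP-D3(BJ)/def2-SVP raises the barrier, counted from the separated molecules, by 4.1 kcal/mol, both in electronic energy in the gas phase. Set against B3LYP-D3(BJ)/def2-SVP, PBE0-D3(BJ)/def2-SVP//B3LYP-D3(BJ)/def2-SVP lowers the barrier, counted from the separated molecules, by 1.7 kcal/mol, both in electronic energy in the gas phase. Set against B3LYP-D3(BJ)/def2-SVP, ωB97X-D/def2-SVP//B3LYP-D3(BJ)/def2-SVP raises the barrier, counted from the separated molecules, by 3.9 kcal/mol, both in electronic energy in the gas phase. Outside that comparison, ωB97M-V/def2-TZVP, which benchmarks usually find more accurate, gives this step a barrier of 17.4 kcal/mol and a reaction energy of -48.9 kcal/mol on the same geometries.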